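The reaction `CCC[C:8]#[N+:2][CH-:4]/[C:5](C(F)(F)F)=[N:9]/C>>CCC[c:8]1[n:2][cH:4][c:5](C(F)(F)F)[n:9]1C` asks for one new bond, C8-N9, and breaks none.

As drawn, from left to right, this step is a ring closure of a C-imidoyl nitrile ylide to an imidazole.

What is the molecule on the left? It is an open chain with two formal charges: plus on N2 and minus on C4. C8 is triple-bonded to N2, N2 is joined to C4, C4 to C5, and C5 is double-bonded to N9. C8 and N9 stand at the two ends of this chain.

What is the molecule on the right? It is an imidazole: C8-N9 closes a neutral ring of five atoms, and the formal charges are gone.

What becomes of the bonds along the chain? Draw the ring with alternating double bonds. C8-N2 drops from a triple to a double bond, C4-C5 rises to a double bond, and C5-N9 drops to a single bond.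

What sits at the reacting atoms? C8 bears a propyl chain, N9 a methyl group, C5 a trifluoromethyl group and C4 one hydrogen. N2 bears no substituent.

The two levels differ in how the energy is computed, not in the structures: the geometries are those of B3LYP-D3(BJ)/def2-SVP; reaction energies are differences between the reactant and the product, each at its lowest located minimum; the comparison is of electronic energies in the gas phase.

At B3LYP-D3(BJ)/def2-SVP this step's reaction energy is -61.6 kcal/mol; at ωB97M-V/def2-TZVP it is -69.8 kcal/mol: the reaction energy shifts by -8.2 kcal/mol.

For this class (77 counted steps), shifts run from -8.3 kcal/mol to -6.1 kcal/mol in eight cases of ten, with a median of -7.2 kcal/mol; this step is among those counted and lies inside that span.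

For a further step of this class, take 7.2 kcal/mol off the value at B3LYP-D3(BJ)/def2-SVP, and the result estimates that step's reaction energy at ωB97M-V/def2-TZVP, with a margin of 1.1 kcal/mol, that span's farthest reach from its median; such a margin covers the move from one level to the other and says nothing of the error left at the second.

Worked on this step, -61.6 kcal/mol less 7.2 kcal/mol makes -68.8 kcal/mol; at ωB97M-V/def2-TZVP the calculation gives -69.8 kcal/mol, a gap of 1.0 kcal/mol, inside the margin; taken over unchanged, the value at B3LYP-D3(BJ)/def2-SVP would lie 8.2 kcal/mol from the one at ωB97M-V/def2-TZVP.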